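The forecaster pictured a double hydrogen transfer in one kinetic step, in which the two molecules would meet through a ring of the reacting atoms. The structures as drawn say what has to happen. The whole step is `O[CH2:6][NH2:5].[H]/[N:9]=[N:7]\[H]>>[H]/[N:5]=[CH:6]\O.[NH2:9][NH2:7]`. The carbon C6 carries a hydroxyl group, the hydrogen H6 and the amino nitrogen N5, which in turn carries H5. C6-H6 breaks and N5-H5 breaks, while on the other molecule H6-N7 forms and H5-N9 forms. The bond C6-N5 rises to a double bond, and N7-N9 drops to a single bond.

On the two transfers the forecaster reasoned from the nature of the bonds that give up their hydrogens. It reasoned that the bond from nitrogen to hydrogen is polar and that its hydrogen would move easily onto a basic nitrogen. The bond from carbon to hydrogen was thought to be stronger (mistakenly, since next to nitrogen and oxygen it is the weaker of the two) and less polar, so its transfer was expected to trail the other. The forecaster concluded that H5 should stand closer to its new nitrogen than H6 to its own, and that both new bonds should still be stretched beyond their normal length. The hydroxyl group on C6 was expected to help, since the oxygen lone pair should stabilise the developing double bond. As to energy, the forecaster judged that giving up the double bond between the two nitrogens would be costly and that the new double bond from carbon to nitrogen would repay it only in part. It inferred that the step should lie near thermoneutral and that the transition state should therefore be central. For the height of the barrier, the forecaster argued that such transfers between closed-shell molecules with no catalyst should cost a good deal, and that the polar hydrogen source and the cis arrangement of the other molecule would ease it somewhat.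

For what follows the two molecules need names: partner A is `[NH2:5][CH2:6]O`, which bears H5, H6, N5 and C6, and partner B is `[H]/[N:9]=[N:7]\[H]`, which bears N7 and N9. In the optimised saddle point the reacting atoms form a ring of six atoms, and the path has a single stage. The geometry comes next, beginning with the hydrogen that leaves carbon. The calculation places C6-H6 at 1.11 Å at the reactant end of the path, and the saddle point has C6-H6 at 1.47 Å at the transition state. Its new bond appears as H6-N7 at 1.18 Å, against H6-N7 at 1.02 Å at the product end of the path. On this distance, the blind forecast of 1.45 Å for H6-N7 at the transition state came out 0.27 Å too long.

The hydrogen on nitrogen is the other case. The optimised structures have N5-H5 at 1.02 Å at the reactant end of the path and then N5-H5 at 1.13 Å at the transition state. The saddle point shows H5-N9 at 1.50 Å. The forecast of 1.32 Å for H5-N9 came out 0.18 Å too short. Set side by side, H6-N7 at the transition state, 1.18 Å, is shorter than H5-N9, 1.50 Å.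

Lengths of different kinds of bond are awkward to hold against each other, and bond orders give a common scale; the bond orders are of Wiberg's kind, in the IAO basis. On that scale C6-H6 stands at 64% of its change in bond order at the transition state, and H6-N7 stands at 65% of its change in bond order. For the other hydrogen, N5-H5 stands at 28% of its change in bond order, and H5-N9 stands at 28% of its change in bond order. Accordingly, at the transition state, H5-N9 is less advanced than H6-N7, and at the transition state, N5-H5 is less advanced than C6-H6. The forecast that H5 would lead, and stand closer to its new nitrogen than H6 to its own, does not hold. The two bonds of the frame are found as C6-N5 with a bond order of 1.26 at the transition state and N7-N9 with a bond order of 1.35. Over the whole ring, the four forming and breaking bonds have made 47% of their change in bond order on average. Regarding the position of the saddle point on the path, the blind forecast that the transition state would be central holds: the transition state is central.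

The energies remain, and a convention is needed for them: unless something else is named, an energy here is an electronic energy at B3LYP-D3(BJ)/def2-SVP in the gas phase, and a barrier is counted from the separated molecules. The step ends with a reaction energy in electronic energy between the separate, relaxed molecules of the two sides at B3LYP-D3(BJ)/def2-SVP in the gas phase that comes to -15.2 kcal/mol. At this level, the step is more downhill than the near-thermoneutral one that was forecast. The cost of reaching the saddle point can be split between the two molecules, and here the electronic distortion energy of partner B at B3LYP-D3(BJ)/def2-SVP in the gas phase, 7.2 kcal/mol, is smaller than that of partner A, 44.2 kcal/mol. In full, the 44.2 kcal/mol of electronic energy to distort partner A, the 7.2 kcal/mol of electronic energy to distort partner B and the electronic interaction energy of -25.3 kcal/mol between them add up to the barrier of 26.1 kcal/mol in electronic energy above the separated molecules at B3LYP-D3(BJ)/def2-SVP in the gas phase. Against that height, the blind forecast of 31.0 kcal/mol for the barrier in electronic energy above the separated molecules at B3LYP-D3(BJ)/def2-SVP in the gas phase came out 4.9 kcal/mol too high. For steps of this kind the more reliable ωB97M-V/def2-TZVP puts the barrier about 14 kcal/mol higher than B3LYP-D3(BJ)/def2-SVP does, which would make it about 40 kcal/mol for this step.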